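A: Here is the structure. `c1([c:6]([NH:3][C:1]([c:7]2[cH:4]cc(o2)[N+]([O-])=O)=[O:2])scc1)C(NC)=O`

B: Start at the methyl group on the amide nitrogen at one end. That nitrogen leads to a carbonyl carbon, which sits on a thiophene ring. The neighbouring ring carbon is C6, bonded to the ring sulfur and to N3.

A: And N3 carries H3 and the carbonyl carbon C1, which holds O2 and C7. C7 belongs to a furan ring, with C4 beside it and a nitro group on the carbon across the ring oxygen. The step is a rotation around the carbon-nitrogen bond in an N-aryl amide. The moving part is C1-N3, with O2 and C7 on one atom, and C6 and H3 on the other.

B: The energies and structures were obtained with OrbMol v2 (a neural network potential). Four things stay open in the drawing. Which group faces O2 at each end? Where do the groups go on the way round? Does the axis stretch, and does N3 stay flat? Does the furan ring go along?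

A: At the start C6 stands on the side of O2, and at the end H3 does. The torsion O2-C1-N3-H3 passes from about 180° through 69° at the saddle point to about 20°. The dihedral angle O2-C1-N3-C6 runs from about 0° through -68° in the transition state to about -165°.

B: And halfway round?

A: At the transition state both groups on N3 lean toward O2, one on each face of the carbonyl plane. C1-N3 comes to 1.43 Å at the saddle, against 1.35 Å at the start and 1.37 Å at the end. The angle sum at N3 reads about 345° at the saddle, against 360° at the start and 360° at the end.

B: What about the furan side of C1?

A: C1-C7 passes from 1.48 Å through 1.47 Å in the transition structure to 1.49 Å. At the saddle point the twist about C1-C7 (zero when flat) comes to about 0°; it is about 0° at the start and about 35° at the end.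

B: The potential approximates ωB97M-V in def2-TZVPD. How much energy does the turn take, and where does it leave the molecule?

A: The scale is gas-phase electronic energy, from the first minimum, where nothing else is named. The turn takes a climb of 20.2 kcal/mol in electronic energy to the saddle point and carries a free energy barrier of 19.5 kcal/mol at 298 K (Grimme's treatment of low modes). A single starting conformer underlies the barrier. The end lies 9.6 kcal/mol above the start in electronic energy. The free energy of the step at 298 K comes to 9.5 kcal/mol. From there the molecule faces a return barrier of 10.6 kcal/mol in electronic energy.

B: And other paths over the top?

A: Only one of the two paths over the top was calculated.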